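Start with the groups at the reacting atoms in the drawing: `O=C1CC[N+:4](=[CH2:2])[N-:8]1.CO/[CH:1]=[CH:7]/C>>CO[C@@H:1]1[CH2:2][N:4]2CCC(=O)[N:8]2[C@H:7]1C`. The step drawn here, read from left to right, is a 1,3-dipolar cycloaddition of an azomethine imine to an alkene. In `[CH2:2]=[N+:4]1CCC(=O)[N-:8]1`, a five-membered ring holds N4 and N8 side by side, and two methylene groups and a carbonyl carbon complete it. N4 carries the formal positive charge and a double bond out of the ring to the methylene carbon C2. N8 carries the formal negative charge and stands next to the carbonyl carbon. In `C/[CH:7]=[CH:1]/OC`, C1 and C7 are the two ends of the double bond: C1 bears a methoxy group and one hydrogen, C7 a methyl group and one hydrogen. Two bonds form: C2-C1 is a new bond, and N8-C7 is a new bond. C2-N4 drops to a single bond, and C1-C7 drops to a single bond. The new ring runs through C1, C2, N4, N8 and C7 and shares N4 and N8 with the old ring, and both formal charges are gone. Counted from the separated molecules: electronic energies, gas phase, geometries from B3LYP-D3(BJ)/def2-SVP throughout. The transition state computed for this step is the endo one; the exo one lies lower in energy. Endo and exo go by the alkene's methyl group here, and not by its ether group. At B3LYP/def2-SVP this step's barrier is 21.1 kcal/mol, at B3LYP-D3(BJ)/def2-SVP 11.4 kcal/mol: a move by -9.7 kcal/mol. That move has a median of -9.6 kcal/mol in its class (339 steps computed alike) and runs from -10.8 kcal/mol to -8.3 kcal/mol in eight of ten: this step lies inside that span. A next step of this class computed alike: its barrier at B3LYP/def2-SVP plus the class's median, give or take 1.3 kcal/mol, is what to expect at B3LYP-D3(BJ)/def2-SVP: it held in eight of ten or more of these steps. The bare distance between this step's two barriers is 9.7 kcal/mol; the sum with the median is 11.5 kcal/mol, 0.1 kcal/mol the distance left: within the allowance. This step is one of the 339 steps counted.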